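What happens, bond by bond and energy by energy, along the path of the step `C[C:2](=[O:5])/[CH:9]=[CH:4]/Cl.C[CH:3]=[CH2:7]>>C[C:2]1=[CH:9][C@H:4](Cl)[C@H:3](C)[CH2:7][O:5]1`, and where does its transition state lie?

In the left-hand reactant, C2 carries a methyl group, the doubly bound oxygen O5 and the neighbour C9. C9 holds one hydrogen and is double-bonded to C4, and C4 carries one hydrogen and the chlorine atom. The chain O5, C2, C9, C4 is thus the four-atom unit that reacts. In the other reactant, C3 carries a methyl group and is double-bonded to C7, a methylene end with two hydrogens.

As drawn, from left to right, this step is a hetero-Diels-Alder reaction of a heterodiene with an alkene.

Comparing the two sides of the drawing, C4-C3 forms and O5-C7 forms, so the two ends of the chain are tied to the two carbons of the other reactant. As drawn, C2-O5 drops to a single bond, C4-C9 drops to a single bond, C3-C7 drops to a single bond, and C9-C2 rises to a double bond. All the atoms of both reactants stay in the product, which is a six-membered ring with one oxygen in it. C2 keeps its methyl group, C3 keeps its methyl group, and C4 keeps its chlorine. C2 is then bound to O5, C9 and its methyl group, and C4 and C3 are drawn as stereocentres.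

To follow the changes along the path, by bond order is meant the Wiberg bond order in the IAO basis. Unless something else is named, barriers are counted from the complex of the two partners and given in electronic energy, in the gas phase, at B3LYP-D3(BJ)/def2-SVP.

The atoms to watch on the way are the pairs C4, C3 and O5, C7. The point at 23% of the stretch of the path in which the bonds change has an electronic energy at B3LYP-D3(BJ)/def2-SVP in the gas phase of 16.7 kcal/mol above the complex of the two partners, with 2.40 Å for C4-C3 (bond order 0.13), 2.29 Å for O5-C7 (0.11).

Where does the transition state lie? The transition state lies at 51% of the stretch of the path in which the bonds change.

What barrier does the step have? The calculation gives a 24.5 kcal/mol barrier above the complex of the two partners, in electronic energy at B3LYP-D3(BJ)/def2-SVP in the gas phase. Beside it stands a 29.9 kcal/mol barrier above the complex of the two partners, in electronic energy at ωB97M-V/def2-TZVP//B3LYP-D3(BJ)/def2-SVP in the gas phase.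

How far have the two forming bonds come at the transition state? At the transition state the two forming bonds stand, on average, at 42% of their change in bond order; under 40% counts as early and over 60% as late, so it is central; the per cent of the stretch measures something else, the place on the way. The path runs in one stage.

Past the transition state, look again at the pairs C4, C3 and O5, C7. The point at 76% of the stretch of the path in which the bonds change has an electronic energy at B3LYP-D3(BJ)/def2-SVP in the gas phase of 11.8 kcal/mol above the complex of the two partners, with 1.79 Å for C4-C3 (bond order 0.81), 1.83 Å for O5-C7 (0.70).

The point at 76% of that stretch is not the path's end: its energy stands 37.4 kcal/mol above the minimum at the product end of the path. The path as a whole has a reaction energy of -25.6 kcal/mol between the minima at the two ends of the path, in electronic energy at B3LYP-D3(BJ)/def2-SVP in the gas phase.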